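`C[CH:3]=[CH2:5].C[N:8](C)[CH:2](O)[CH3:7]`

Six atoms make up the ring in which the bonds change: C5, H7, C7, C2, N8 and C3. Two of them, C3 and C5, are the alkene carbons of propene, `C[CH:3]=[CH2:5]`; C3 bears the methyl group and C5 is the methylene end. The other four belong to `C[N:8](C)[CH:2](O)[CH3:7]`. There C2 carries a hydroxyl group, the dimethylamino nitrogen N8 and the methyl carbon C7, and H7 is one of the hydrogens on C7. The whole step reads `C[CH:3]=[CH2:5].C[N:8](C)[CH:2](O)[CH3:7]>>C[CH:3]([CH3:5])[N:8](C)C.O[CH:2]=[CH2:7]`.

Set beside the products, the reactants show what has to change. C5-H7 forms and C3-N8 forms, so hydrogen and the amino group are added across the alkene. H7-C7 breaks and N8-C2 breaks. C3-C5 drops to a single bond, and C2-C7 rises to a double bond, which gives the enol `[CH2:7]=[CH:2]O` next to the amine `C[CH:3]([CH3:5])[N:8](C)C`. The hydroxyl group sits on C2, next to the nitrogen that departs; two methyl groups sit on N8, which has to bind the substituted alkene carbon. How long are the four forming and breaking bonds at the saddle point? Have the hydrogen transfer and the nitrogen transfer come equally far? Does the saddle point look like either side?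

The RGD1 data set reports no path followed from this saddle point at a DFT level; it assigned the saddle point to this reaction with a trained classifier. The saddle point and the energies are the set's: electronic energies at B3LYP-D3/TZVP in the gas phase, each side as the set optimised it, each molecule on its own. Ours, at B3LYP-D3(BJ)/def2-SVP on the set's geometries, are the bond orders (Wiberg, IAO basis) and the IAO charges.

The optimised saddle point has C5-H7 at 1.34 Å and C3-N8 at 1.79 Å and H7-C7 at 1.53 Å and N8-C2 at 1.54 Å at the transition state. The hydrogen is held between its two carbons: H7-C7 and C5-H7 are about equally far along at the transition state. In shares of the change, H7-C7 stands at 58% of its change in bond order at the transition state, and C5-H7 stands at 54% of its change in bond order. The nitrogen shows another picture. For its new bond, C3-N8 stands at 64% of its change in bond order. For its old bond, N8-C2 stands at 13% of its change in bond order, and at the transition state, N8-C2 is less advanced than C3-N8. The two bonds at nitrogen are N8-C2 with a bond order of 0.87 at the transition state and C3-N8 with a bond order of 0.64. On the two breaking bonds: the bond order of H7-C7 at the transition state, 0.40, is smaller than that of N8-C2, 0.87. The two carbon-carbon bonds of the ring can be read beside this, with C3-C5 with a bond order of 1.19 at the transition state and C2-C7 with a bond order of 1.12.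

On the position of the saddle point between the two sides, the four forming and breaking bonds have made 47% of their change in bond order on average, and the transition state is central.

How high is the barrier, then? The calculation gives a barrier above the separate reactants that comes to 61.3 kcal/mol. The two sides compare through a reaction energy of 3.8 kcal/mol. For the back reaction, enol plus amine, there is a 57.5 kcal/mol reverse barrier above the separate products.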